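The ring to keep in view is the ring of six reacting atoms at the transition state, a chair, and you can pick out its atoms in the reaction as drawn: `CO[B:4](OC)[CH2:8][CH:9]=[CH2:6].FC(F)C[CH:7]=[O:1]>>CO[B:4](OC)[O:1][C@@H:7](CC(F)F)[CH2:6][CH:9]=[CH2:8]`. Take the two partners in turn. On the left you have boron, B4, carrying two methoxy groups and a chain of three carbons. C8 is the carbon joined to boron, C9 is the middle carbon, and C6 is the methylene end of the double bond. The other partner is an aldehyde, `[O:1]=[CH:7]CC(F)F`, with C7 as its carbonyl carbon and O1 as its oxygen; a methylene links C7 to a carbon bearing two fluorine atoms.

What has to happen to get from left to right? Read the product from the oxygen. O1 is joined to B4, so B4-O1 is a new bond, and C7 is joined to C6, so C6-C7 is a new bond too. Boron has let go of the chain: C8-B4 breaks. That makes two bonds that form and one that breaks. The remaining three bonds stay in place and change order: O1-C7 drops to a single bond, C6-C9 drops to a single bond, and C9-C8 rises to a double bond.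

Which end of the chain ends up on C7? The end that carried the double bond, C6, and not C8, the carbon that held boron. And boron itself? B4 has three bonds on each side of the arrow: two to the methoxy oxygens, and a third that goes from C8 to O1. C7 starts with three neighbours and ends with four: its hydrogen, O1, C6 and the methylene toward the fluorines. Now walk round the ring at the transition state: B4, O1, C7, C6, C9, C8 and back to B4. Each of its six edges is one of the bonds you have just listed.

How high is the barrier of this step?

No structure was relaxed in a solvent: each number there rests on single points at the gas-phase geometries and is set against the gas phase; energies are electronic, at B3LYP-D3(BJ)/def2-SVP, the barrier counted from the complex of the two partners; 0.5 kcal/mol or less counts as about the same. For this step, the calculation finds a barrier of 12.4 kcal/mol in the gas phase. With the conductor-like model, acetonitrile lowers the barrier by 1.0 kcal/mol; toluene lowers it by 0.5 kcal/mol: the second counts as about the same as in the gas phase. With SMD, acetonitrile lowers the barrier by 1.0 kcal/mol; toluene lowers it by 0.5 kcal/mol: the second counts as about the same as in the gas phase. Which of the two continuum models is used, the conductor-like one or SMD, moves the barrier by no more than 0.5 kcal/mol for either solvent. The charges are IAO charges. The labelled atoms are B4, C6, C7, C8, C9 and O1 as drawn: C6-C7 and B4-O1 form, C8-B4 breaks, O1-C7 and C6-C9 drop to single bonds, and C9-C8 rises to a double bond. The labelled atoms bear 0.21 e less charge, whatever its sign, at the transition state than at the reactant end of the path. In every 100 steps computed alike whose labelled atoms bear over 0.10 e less charge, signs aside, at the transition state, acetonitrile in the conductor-like model lowers the barrier in 31, raises it in 34 and leaves it about the same in 35: this step belongs to the 31 with the lower barrier; in SMD acetonitrile lowers this step's barrier.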